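Which bonds have to be made and which broken in `F[C:9]F.C1CC[C:1](=[CH2:5])C1>>F[C:9]1(F)[CH2:5][C:1]12CCCC2`?

The step drawn here, read from left to right, is an addition of a singlet carbene to an alkene (cyclopropanation). Two new bonds have to be made, C9-C5 and C9-C1, and none has to be broken outright: C5-C1 drops to a single bond. On the left stand two molecules. The first, `F[C:9]F`, is difluorocarbene: C9 is a neutral carbon bonded to two fluorine atoms and to nothing else. The second, `[CH2:5]=[C:1]1CCCC1`, is methylenecyclopentane, a five-membered carbon ring. C1 is a ring atom joined to two ring neighbours, and C5 is a methylene end outside the ring, carrying two hydrogens. On the right stands one molecule, `F[C:9]1(F)[CH2:5][C:1]12CCCC2`. C9, C5 and C1 make up a new three-membered ring, and C1 belongs to both that ring and the five-membered ring, a spiro centre. C9 bears the two fluorine atoms and C5 the two hydrogens. C1 bears no hydrogen, and its four bonds run to C9, C5 and the two ring neighbours.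

Electronic energies in the gas phase are used throughout; the two levels differ in how the energy is computed, not in the structures: the geometries are those of B3LYP-D3(BJ)/def2-SVP; each reaction energy is taken between the separate, relaxed molecules of the two sides. This step's reaction energy is -56.0 kcal/mol at B3LYP-D3(BJ)/def2-SVP and -50.4 kcal/mol at ωB97M-V/def2-TZVP; that is a shift of +5.6 kcal/mol. Among the 134 steps counted for this class, the same change of level shifts the reaction energy by +5.1 kcal/mol in the median, by +3.1 kcal/mol to +5.7 kcal/mol in eight of ten; this step, one of those counted, lies inside that span. As to a further step of the class, add 5.1 kcal/mol to the value at B3LYP-D3(BJ)/def2-SVP, and the result estimates that step's reaction energy at ωB97M-V/def2-TZVP, give or take 2.0 kcal/mol (how far that span reaches from its median); the margin is on the shift between the two levels alone, not on how accurate either level is. Applied to this step, the rule turns -56.0 kcal/mol into -50.9 kcal/mol (plus 5.1 kcal/mol), where ωB97M-V/def2-TZVP gives -50.4 kcal/mol; the difference, 0.5 kcal/mol, is inside the margin.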